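Start with what sits on the reacting atoms, and keep the drawing in front of you: `[N-:5]=[N+:3]=[O:2].CC[C:4](C(=O)OC)=[CH2:1]>>CC[C@@:4]1(C(=O)OC)[N:5]=[N:3][O:2][CH2:1]1`. As drawn, from left to right, this step is a 1,3-dipolar cycloaddition of nitrous oxide to an alkene.

Take the alkene, `[CH2:1]=[C:4](CC)C(=O)OC`. Its double bond joins C1 and C4. What does each end carry? C1 is a methylene end with two hydrogens and no other group. C4 carries no hydrogen at all: it bears an ethyl group and a methyl ester group, the ester joined through its carbonyl carbon. So you have one end with two hydrogens and one end with two carbon substituents.

Now the other molecule, `[N-:5]=[N+:3]=[O:2]`. It is a chain of three atoms, and you can read it from end to end: O2 at one terminus, N3 in the middle, N5 at the other terminus. Two double bonds are drawn along that chain, one from O2 to N3 and one from N3 to N5. Where are the formal charges? N3 carries the plus, N5 carries the minus, and O2 carries none.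

What has to change? Match the ends of the chain to the ends of the alkene. O2 meets C1, and the O2-C1 bond forms. N5 meets C4, and the N5-C4 bond forms. O2-N3 drops to a single bond, and C1-C4 drops to a single bond. N5-N3 is drawn double on both sides of the arrow.

The product is `CC[C@:4]1(C(=O)OC)[CH2:1][O:2][N:3]=[N:5]1`. What is new in it? A ring of five atoms has closed, and the formal charges are gone. C4 now bears N5 beside its ethyl and ester groups and is drawn with a defined configuration, while C1 bears O2.

On geometries from B3LYP-D3(BJ)/def2-SVP throughout: electronic energies in the gas phase, with barriers from the separated molecules. The barrier of this step: 31.3 kcal/mol at M06-2X/def2-TZVP; 28.3 kcal/mol at ωB97M-V/def2-TZVP; the move, -3.0 kcal/mol. Of its class 75 steps are computed alike: for them that move has a median of -3.1 kcal/mol, and eight of ten lie between -3.5 kcal/mol and -2.7 kcal/mol: this step lies inside that span. Add the class's median to a barrier at M06-2X/def2-TZVP: in eight of ten or more of these steps the sum lay within 0.4 kcal/mol of the barrier at ωB97M-V/def2-TZVP; on a next step of the class allow for as much. For this step the sum is 28.2 kcal/mol and the barrier at ωB97M-V/def2-TZVP 28.3 kcal/mol: 0.1 kcal/mol apart, within the allowance; with nothing added the two barriers lie 3.0 kcal/mol apart; this step is itself among the 75 steps counted.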